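In the reaction as drawn, `Br[C:6]([CH:3]=[CH2:8])=[CH2:5].C[C:1]1=[CH:4]CCC1=O>>C[C@:1]12C(=O)CC[C@H:4]1[CH2:5][C:6](Br)=[CH:3][CH2:8]2`, a bromine atom sits on C6 of the diene, while a methyl group sits on C1 of the other molecule, and C1 is also bonded to a ring carbonyl carbon. The step drawn here, read from left to right, is a Diels-Alder reaction. The diene is an open chain of four carbons, running C5, C6, C3, C8, with double bonds at C6-C5 and C8-C3; C5 and C8 are methylene ends, and C3 carries one hydrogen. Its partner is a cyclopentenone, a five-membered ring ketone with a double bond at C1-C4; C4 carries one hydrogen and is joined to a ring methylene. On the product side, two bonds are new: C8-C1 forms, and C5-C4 forms. C8-C3, C6-C5 and C1-C4 each drop to a single bond, and C3-C6 rises to a double bond, with the bromine on C6. No pair of bonded atoms comes apart. The product is a bicyclic ketone in which a six-membered ring shares the C1-C4 bond with the five-membered ring, and it is drawn with defined stereocentres at C1 and C4. A reaction energy is the difference between the separate, relaxed molecules of the two sides; both levels are run on one set of geometries, from B3LYP-D3(BJ)/def2-SVP; the comparison is of electronic energies in the gas phase. This step's reaction energy is -39.7 kcal/mol at B3LYP-D3(BJ)/def2-SVP and -31.8 kcal/mol at B3LYP-D3(BJ)/def2-TZVP; the shift is +7.9 kcal/mol. Among the 4,069 steps counted for this class, the same change of level shifts the reaction energy by +7.6 kcal/mol in the median, by +5.0 kcal/mol to +8.9 kcal/mol in eight of ten; among those counted, this step lies inside that span. Given a further step of the class, its reaction energy at B3LYP-D3(BJ)/def2-SVP plus 7.6 kcal/mol stands for the one at B3LYP-D3(BJ)/def2-TZVP, usually to within 2.6 kcal/mol, that span's farthest reach from its median; the margin is on the shift between the two levels alone, not on how accurate either level is. For this step the rule yields -39.7 kcal/mol plus 7.6 kcal/mol, that is -32.1 kcal/mol, against -31.8 kcal/mol at B3LYP-D3(BJ)/def2-TZVP; the two values lie 0.3 kcal/mol apart, inside the margin.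

How often such an estimate holds was counted on some computed cases of the class; for further cases it may hold less often.

B3LYP-D3(BJ)/def2-TZVP puts this step's reaction energy too high: on the same geometries ωB97M-V/def2-TZVP gives -41.4 kcal/mol.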